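`C[C@H:9]([O:5]N)[C@H:2]1C[O:1]1`

Which of C2-O5, C9-O1, C2-O1 and C9-O5 have to be made and which broken in `C[C@H:9]([O:5]N)[C@H:2]1C[O:1]1>>C[C@H:9]1[O:1]C[C@@H:2]1[O:5]N`? Sorted by what happens to the bonds, this step stands with steps that start from one molecule, from two public data sets, recomputed alike, in which likewise two carbon-oxygen bonds form and two carbon-oxygen bonds break. For the class it counts which bonds change and which of them share an atom, nothing else in the molecule; no member has more than 9 non-hydrogen atoms.

Look at the reactant, `C[C@H:9]([O:5]N)[C@H:2]1C[O:1]1`, and you see an oxirane: a three-membered ring of O1, C2 and one methylene carbon. What hangs on C2? You find C9, a carbon that bears a methyl group, one hydrogen and O5. O5 in turn carries an amino group, which makes the whole substituent on C9 an aminooxy group. C2 and C9 are directly bonded, so O5 stands on the carbon next to the ring. Which bonds have to go? C2-O1 breaks, which opens the three-membered ring, and C9-O5 breaks, which takes the aminooxy group off C9. What comes in their place? C2-O5 forms, and C9-O1 forms. Where are the reacting atoms at the saddle point? C2, O1, C9 and O5 form a ring of four atoms there. The product, `C[C@H:9]1[O:1]C[C@@H:2]1[O:5]N`, is an oxetane. Its new four-membered ring holds O1, the methylene carbon, C2 and C9, and C2 now bears the aminooxy group, while C9 bears O1 and the methyl group.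

Counted from the minimum at the reactant end of the path: electronic energies, gas phase, geometries from B3LYP-D3(BJ)/def2-SVP throughout. +6.1 kcal/mol: by so much this step's barrier moves from B3LYP-D3(BJ)/def2-SVP, 71.3 kcal/mol, to ωB97M-V/def2-TZVP, 77.4 kcal/mol. In its class, 127 steps computed alike, the same change comes to +3.4 kcal/mol in the median and to between +0.9 kcal/mol and +5.3 kcal/mol in eight of ten: this step lies over the upper end of that span. The barrier at ωB97M-V/def2-TZVP of a next step computed alike is estimated by its barrier at B3LYP-D3(BJ)/def2-SVP with the class's median added, give or take 2.5 kcal/mol: it held in eight of ten or more of these steps. This step's own barriers, 71.3 kcal/mol at B3LYP-D3(BJ)/def2-SVP and 77.4 kcal/mol at ωB97M-V/def2-TZVP, differ by 6.1 kcal/mol; adding the median gives 74.7 kcal/mol and leaves 2.7 kcal/mol: outside the allowance. This step is itself among the 127 steps counted.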